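`C[C@@H:6](c1cccc(Cl)c1)/[CH:8]=[CH:9]\[CH:7]=[CH2:4]`

Before any energy is trusted, what has to happen to the bonds? H6-C6 breaks and H6-C4 forms: the hydrogen H6 leaves C6, the carbon that bears the methyl group and the chlorophenyl ring, and arrives at the methylene end C4. Between these two carbons lies the chain C8, C9, C7. In the reactant `C[C@@H:6](c1cccc(Cl)c1)/[CH:8]=[CH:9]\[CH:7]=[CH2:4]` the double bonds are drawn at C8-C9 and C7-C4. In the product `C/[C:6](c1cccc(Cl)c1)=[CH:8]\[CH:9]=[CH:7]/[CH3:4]` they are drawn at C6-C8 and C9-C7. C6-C8 rises to a double bond, and C9-C7 rises to a double bond. C8-C9 drops to a single bond, and C7-C4 drops to a single bond. All of this belongs to the same step.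

How high is the saddle point of this hydrogen shift, and on which side of the reactant does the product lie? A number means nothing until its convention is fixed, and here the level is B3LYP-D3(BJ)/def2-SVP in the gas phase and the energies are given in electronic energy, unless something else is named; a barrier is counted from the reactant at its lowest located minimum. On the geometry's own level the search for the saddle point ends with a 32.7 kcal/mol barrier in electronic energy above the reactant at its lowest located minimum at B3LYP-D3(BJ)/def2-SVP in the gas phase. For the two sides of the step the same level yields a reaction energy in electronic energy between the separate, relaxed molecules of the two sides at B3LYP-D3(BJ)/def2-SVP in the gas phase that comes to -7.3 kcal/mol.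

What is that barrier at another level, when the structures stay as they are? Start with the other level that carries the same dispersion term in its name. The single points there lead to a 31.7 kcal/mol barrier in electronic energy above the reactant at its lowest located minimum at PBE0-D3(BJ)/def2-TZVP//B3LYP-D3(BJ)/def2-SVP in the gas phase. As for the shift, going from B3LYP-D3(BJ)/def2-SVP to PBE0-D3(BJ)/def2-TZVP//B3LYP-D3(BJ)/def2-SVP, in electronic energy in the gas phase, moves the barrier, counted from the reactant at its lowest located minimum, by 0.9 kcal/mol, which counts as about the same. The product side comes with a reaction energy in electronic energy between the separate, relaxed molecules of the two sides at PBE0-D3(BJ)/def2-TZVP//B3LYP-D3(BJ)/def2-SVP in the gas phase that comes to -7.1 kcal/mol.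

Next comes the Minnesota level. For this saddle point it has a 36.1 kcal/mol barrier in electronic energy above the reactant at its lowest located minimum at M06-2X/6-311+G(d,p)//B3LYP-D3(BJ)/def2-SVP in the gas phase. Set against the starting level, going from B3LYP-D3(BJ)/def2-SVP to M06-2X/6-311+G(d,p)//B3LYP-D3(BJ)/def2-SVP, in electronic energy in the gas phase, raises the barrier, counted from the reactant at its lowest located minimum, by 3.4 kcal/mol.

Two levels of one family of names remain. What does each say of the shift? With the one that shares its basis set with the Minnesota level, going from B3LYP-D3(BJ)/def2-SVP to ωB97X-D/6-311+G(d,p)//B3LYP-D3(BJ)/def2-SVP, in electronic energy in the gas phase, raises the barrier, counted from the reactant at its lowest located minimum, by 3.8 kcal/mol. The other one assigns the step a 37.1 kcal/mol barrier in electronic energy above the reactant at its lowest located minimum at ωB97M-V/def2-TZVP//B3LYP-D3(BJ)/def2-SVP in the gas phase. For this level, going from B3LYP-D3(BJ)/def2-SVP to ωB97M-V/def2-TZVP//B3LYP-D3(BJ)/def2-SVP, in electronic energy in the gas phase, raises the barrier, counted from the reactant at its lowest located minimum, by 4.5 kcal/mol.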